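`[N-:4]=[N+:3]=[O:9].CC(=O)N[CH:8]=[CH2:7]`

One change between the two partners: the group on C8 is acetamido in `C=CNC(C)=O` and tert-butyl in `C=CC(C)(C)C`. Everything else stays put, including the other reactant, `[N-]=[N+]=O`. The acetamido reaction as drawn is `[N-:4]=[N+:3]=[O:9].CC(=O)N[CH:8]=[CH2:7]>>CC(=O)N[C@@H:8]1[N:4]=[N:3][O:9][CH2:7]1`, and the tert-butyl reaction carries the same labels on its reacting atoms. Two bonds form, O9-C7 and N4-C8, and the product holds a five-membered ring of C8, N4, N3, O9 and C7.

Where does the varied group sit? Directly on C8, an atom that gains a bond in this step. C7, the methylene end, takes the other new bond and stands next to C8, one atom away from the group.

Open questions for these notes: what does the swap do to the barrier? At the transition state, does the bond at C8 look any different between the two members, or does the difference sit in the bond at C7? How evenly do the two new bonds grow? And where does each step end?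

The setting, unless another is named: electronic energy, ωB97M-V/def2-TZVP//B3LYP-D3(BJ)/def2-SVP, the gas phase, with a barrier measured from the separated molecules. Barrier first: going from the tert-butyl member to the acetamido member raises the barrier in electronic energy above the separated molecules at ωB97M-V/def2-TZVP//B3LYP-D3(BJ)/def2-SVP in the gas phase by 4.1 kcal/mol, from 29.1 kcal/mol to 33.2 kcal/mol. Same pair, second set of energies: the barrier in electronic energy above the separated molecules at B3LYP-D3(BJ)/def2-SVP in the gas phase for the acetamido member, 28.3 kcal/mol, is higher than that for the tert-butyl member, 23.6 kcal/mol.

Now the two transition states, each with the reacting atoms in a ring of five atoms. The transition state is central in both members. The group stands on C8, and the bond to ask about next is N4-C8. By bond order is meant the Wiberg bond order in the IAO basis, at B3LYP-D3(BJ)/def2-SVP. How long is N4-C8 in each member, and what share of the bond-order change have the forming bonds made? The two members are about the same in the N4-C8 distance and the mean share of their change in bond order that the two forming bonds have made, all at the transition state.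

Then the bond one atom away from the group, at the methylene end: how long is O9-C7 in each member? O9-C7 at the transition state of the tert-butyl member, 2.06 Å, is longer than that bond at the transition state of the acetamido member, 1.98 Å.

Next, how evenly do the two new bonds change at the saddle point? The synchronicity at the transition state of the acetamido member, 0.99, is larger than that at the transition state of the tert-butyl member, 0.92.

Now the end of the step, the product ring set against the two separate molecules. The reaction energy in electronic energy between the separate, relaxed molecules of the two sides at ωB97M-V/def2-TZVP//B3LYP-D3(BJ)/def2-SVP in the gas phase for the tert-butyl member, -13.3 kcal/mol, is lower than that for the acetamido member, -8.0 kcal/mol.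

One question left: does the O9-C7 distance at the transition state go along with the barrier here?

In this pair the lower barrier in electronic energy above the separated molecules at ωB97M-V/def2-TZVP//B3LYP-D3(BJ)/def2-SVP in the gas phase goes with the longer O9-C7 distance at the transition state.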